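`[F:2][C:5][F:6].CC[C:3]#[C:1]c1c(F)c(F)c(F)c(F)c1F>>CC[C:3]1=[C:1](c2c(F)c(F)c(F)c(F)c2F)[C:5]1([F:2])[F:6]`

`F[C:5][F:2].CC[C:3]#[C:1]C1OCCO1>>CC[C:3]1=[C:1](C2OCCO2)[C:5]1(F)[F:2]`

One class holds both reactions shown: taken from left to right as drawn, either one is an addition of a singlet carbene to an alkyne (a cyclopropene forms).

Both reactions have the same carbene on the left-hand side: C5, bearing two fluorine atoms. Beside it stands an alkyne with its triple bond between C3 and C1 and an ethyl group on C3. The right-hand side of each reaction holds one molecule, a cyclopropene in which C5 is bonded to both C3 and C1. The bonds C5-C3 and C5-C1 are new on the right-hand side. C3-C1, a triple bond on the left-hand side, is a double bond on the right-hand side. No bond of the left-hand side is gone. The one group that is changed is the substituent on C1. In the pentafluorophenyl member it is a six-membered carbon ring with fluorine on five of its atoms, attached through the sixth. In the 1,3-dioxolan-2-yl member it is a saturated five-membered ring of two oxygen atoms and three carbon atoms, attached through the carbon between the two oxygen atoms. On the left-hand side this group stands directly on the alkyne carbon C1. On the right-hand side it stands directly on C1 as a ring atom of the cyclopropene. In either member, then, the group is bonded to an atom whose bonds change.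

The level B3LYP-D3(BJ)/def2-SVP and electronic energy are common to the four reaction energies; right-hand side less left-hand side, taken between the separate, relaxed molecules of the two sides: that is either member's reaction energy; a difference of 1.0 kcal/mol or less is too close to call; above that, the lower reaction energy is the more negative or less positive one; the structures of reactants and products were optimised once, in the gas phase, and both media use them.

The pentafluorophenyl member's reaction energy in the gas phase amounts to -57.5 kcal/mol, the 1,3-dioxolan-2-yl member's to -59.4 kcal/mol; the difference comes to 1.9 kcal/mol, and the lower value belongs to the 1,3-dioxolan-2-yl member.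

Taken in a conductor-like polarizable continuum model of toluene, the reaction energy is -57.5 kcal/mol in the pentafluorophenyl member's case and -59.1 kcal/mol in the 1,3-dioxolan-2-yl member's: the 1,3-dioxolan-2-yl member is lower in reaction energy by 1.6 kcal/mol.

On paper, the 1,3-dioxolan-2-yl member's reaction forwards and the pentafluorophenyl member's backwards add up to an exchange, whose energy is the 1,3-dioxolan-2-yl member's reaction energy less the pentafluorophenyl member's.

As the medium changes, the pentafluorophenyl member's reaction energy shifts by 0.0 kcal/mol, the 1,3-dioxolan-2-yl member's by +0.3 kcal/mol; the difference between the two changes by 0.3 kcal/mol, from -1.9 kcal/mol to -1.6 kcal/mol.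

The count for this class covers 177 pairs built from 135 reactions: one reaction energy shifts by 0.3 kcal/mol and a pair's difference by 0.2 kcal/mol (median sizes); in eight pairs out of ten the difference changes by 0.4 kcal/mol at most; 79 pairs can be ranked in the gas phase, and in the conductor-like model of toluene the ranking is unchanged in 72, reversed in none and lost, as too close, in 7; this pair is part of that count.

If the pair is a new one of this class, the difference in the gas phase is kept as the estimate in the conductor-like model of toluene, with 0.4 kcal/mol either way covering eight cases out of ten; the ranking is kept in 72 of 79 ranked pairs; the 0.2 kcal/mol of a difference compares with 0.3 kcal/mol for a reaction energy on its own: larger, though not double; the 0.4 kcal/mol reflects how the differences scatter, not how accurate the continuum model is.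

The rule, applied to this pair, misses by 0.3 kcal/mol, within the 0.4 kcal/mol allowed; and the 1,3-dioxolan-2-yl member keeps the lower reaction energy from the gas phase to the conductor-like model of toluene.

How often such an estimate holds was counted on some computed cases of the class; for further cases it may hold less often.

The gas-phase reaction energies are better taken from ωB97M-V/def2-TZVP, which on the same geometries gives -51.2 kcal/mol for the pentafluorophenyl member and -52.6 kcal/mol for the 1,3-dioxolan-2-yl member.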